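Which bonds have to be made and which broken in `C[C:9](/[CH:7]=[C:5](/OC(F)(F)F)[CH:6]=[CH2:4])=[C:2]=O>>C[C:9]1=[CH:7][C:5](OC(F)(F)F)=[CH:6][CH2:4][C:2]1=O`? Read the labels on both sides and you find one bond to make, C2-C4, and no bond that goes altogether. Every other change in this step is a change of bond order along the same chain of carbons.

As drawn, from left to right, this step is a six-electron ring closure of a dienylketene to a cyclohexa-2,4-dienone.

What do you have on the left, then? You have an open chain with a ketene at one end and a methylene end at the other. Start at C2. This carbon carries the oxygen and is double-bonded to C9. C9 bears a methyl group and is joined by a single bond to C7. C7 carries one hydrogen and is double-bonded to C5. C5 bears the trifluoromethoxy group, attached through its oxygen, and is joined by a single bond to C6. C6 carries one hydrogen and is double-bonded to C4, and C4 carries two hydrogens.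

And on the right? The chain has closed into a ring ketone with six ring carbons. Walk round it and you meet C2, C9, C7, C5, C6 and C4. C4 is bonded to C2.

Now take the bonds one at a time. C2-C4 forms and closes the ring. C2-C9 drops to a single bond. C9-C7 rises to a double bond. C7-C5 drops to a single bond. C5-C6 rises to a double bond. C6-C4 drops to a single bond, which leaves C4 as a ring methylene with its two hydrogens.

What sits at the two atoms that meet? C2 bears the oxygen, which stays drawn as a double bond to carbon on both sides of the reaction. C4 bears hydrogens alone. Next to C2 stands C9 with its methyl group, and next to C4 stands C6 with its one hydrogen. C5, the neighbour of C6, holds the trifluoromethoxy group. The methyl group and the trifluoromethoxy group stay on their carbons and appear on the ring of the product.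

How far a bond has come means the share that it has made of its change in Wiberg bond order between the path's two ends; energies are electronic, at B3LYP-D3(BJ)/def2-SVP, in the gas phase, counted from the minimum at the reactant end of the path. 7.5 kcal/mol is the barrier, -33.6 kcal/mol the reaction energy. At the saddle point C2-C4 measures 2.26 Å (bond order 0.26). The 176 steps of its class, computed alike, have a median of 26% for how far the forming bond has come at the saddle point, and eight of ten lie between 24% and 29%; here it is 26%: this step lies inside that span. These steps split at their median reaction energy, -29.4 kcal/mol: the more downhill half has its saddle points at a median of 25%, the other half at 28%: in this class the bonds have come less far at the saddle points of the more downhill steps; this step is of the more downhill half. Three classes, computed alike and ordered by their median reaction energies, each with that median and, behind it, the median of how far the bonds have come at its saddle points: a diimide reduction of an alkyne, 76 steps: -89.2 kcal/mol, 16%; this step's class, 176 steps: -29.4 kcal/mol, 26%; a 1,3-shift of a silyl group from nitrogen to oxygen, 162 steps: +4.6 kcal/mol, 52%. On a next step of this step's class allow for 3 points to either side of the class's median: eight of ten or more of its steps lie within that; less far the more downhill that next step is.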